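Which groups sit at the reacting atoms of this ring, and which bonds change?

Read the groups off the drawing of the reaction: `CCC[C:6]1=[CH:5][CH2:4][C:7](C)=[CH:10][CH2:1]1>>CCC[c:6]1[cH:5][cH:4][c:7](C)[cH:10][cH:1]1.[H][H]`. As drawn, from left to right, this step is a loss of dihydrogen from a cyclohexa-1,4-diene to an arene.

The reactant `CCC[C:6]1=[CH:5][CH2:4][C:7](C)=[CH:10][CH2:1]1` is a six-membered ring with two methylene carbons, C4 and C1, and these are the reacting carbons. C4 has C7 on one side, which bears the methyl group, and C5 on the other, which bears one hydrogen. C1 has C6 on one side, which bears the propyl group, and C10 on the other, which bears one hydrogen. The two ring double bonds are C5-C6 and C10-C7. Of the hydrogens that react, H4 sits on C4 and H1 on C1. H4-C4 breaks, C1-H1 breaks, and H4-H1 forms, which gives the dihydrogen `[H][H]`. C4-C5, C4-C7, C6-C1 and C1-C10, drawn single in the reactant, gain double-bond character in the arene `CCC[c:6]1[cH:5][cH:4][c:7](C)[cH:10][cH:1]1`, whose ring bonds are all drawn alike. C5-C6 and C10-C7, drawn double in the reactant, become ring bonds of the same kind there.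

The geometries are those optimised in the gas phase, and a solvent model enters by single-point energies on them; all barriers rest on electronic energies from B3LYP-D3(BJ)/def2-SVP; as its zero a barrier has the reactant at its lowest located minimum. The barrier of this step is 46.5 kcal/mol in the gas phase, 46.1 kcal/mol in a conductor-like polarizable continuum model of acetonitrile: a change of -0.4 kcal/mol. Looking at all 117 counted steps of this class, the median shift of the barrier is -0.3 kcal/mol; eight of ten lie between -0.5 kcal/mol and -0.1 kcal/mol; this step is one of the counted; it lies within that span. Turning to a further step of this class, the estimate of the barrier in the conductor-like model of acetonitrile is the value in the gas phase less 0.3 kcal/mol; the margin that goes with the estimate is 0.2 kcal/mol (so far does the span reach from its median); the margin is on the shift alone, not on how true the continuum model is; with 0.2 kcal/mol of margin on 0.3 kcal/mol, eight cases of ten share the sign of the shift, while its size runs from -0.5 kcal/mol to -0.1 kcal/mol. On the present step 46.5 kcal/mol less 0.3 kcal/mol comes out at 46.2 kcal/mol; in the conductor-like model of acetonitrile the calculation finds 46.1 kcal/mol, and that leaves 0.1 kcal/mol, inside the margin; with nothing taken off the gap would be 0.4 kcal/mol.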